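Here is the step on the board: `C/[N+:9]([O-:8])=[CH:6]/c1ccc(Cl)cc1.C[C:3]#[C:4]C=O>>C[N:9]1[O:8][C:4](C=O)=[C:3](C)[C@@H:6]1c1ccc(Cl)cc1`. What sits on the reacting atoms? On the left, C6 carries the para-chlorophenyl ring and a hydrogen, N9 carries a methyl group and a formal positive charge, and O8 on N9 has a formal negative charge. In the other partner, C3 bears a methyl group and C4 bears the aldehyde group.

The step drawn here, read from left to right, is a 1,3-dipolar cycloaddition of a nitrone to an alkyne.

Which bonds change as drawn? Two bonds form, C6-C3 and O8-C4, while C3-C4 drops from a triple to a double bond and C6-N9 drops to a single bond. At the transition state the reacting atoms form a ring of five atoms.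

What might you forecast from these structures alone? The forecaster reasoned that the aldehyde group should lower the empty orbital of the alkyne. It reasoned that bending the linear triple bond would cost energy. The forecaster thought the methyl group would mildly reduce the electrophilicity of the alkyne. Partial loss of the aryl conjugation of the nitrone was expected as a further cost. The forecaster reasoned that trading the triple bond and the nitrone pi system for two sigma bonds and a conjugated double bond should be favourable.

So how high is the barrier? Unless something else is named, barriers are counted from the separated molecules and given in electronic energy, in the gas phase, at ωB97M-V/def2-TZVP//B3LYP-D3(BJ)/def2-SVP. The calculation gives a 14.4 kcal/mol barrier at ωB97M-V/def2-TZVP//B3LYP-D3(BJ)/def2-SVP in the gas phase, in electronic energy, above the separated molecules. The blind forecast of 15.0 kcal/mol for the barrier in electronic energy above the separated molecules at ωB97M-V/def2-TZVP//B3LYP-D3(BJ)/def2-SVP in the gas phase proved 0.6 kcal/mol too high, which counts as a hit.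

Where does that count start? The two partners also form a complex at the reactant end of the path. Move the zero there and you get a 23.4 kcal/mol barrier at ωB97M-V/def2-TZVP//B3LYP-D3(BJ)/def2-SVP in the gas phase, in electronic energy, above the complex of the two partners. Counted from the complex of the two partners the barrier in electronic energy at B3LYP-D3(BJ)/def2-SVP in the gas phase is 11.6 kcal/mol higher than counted from the separated molecules. Keep basis-set superposition in mind: with a double-zeta basis, partners that sit close use each other's basis functions, so the complex and the saddle point both come out a few kcal/mol too low relative to the separated molecules.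

Now keep the structures and change the level. One set of structures, the saddle point and the minima on both sides as optimised at B3LYP-D3(BJ)/def2-SVP, gives a barrier in electronic energy above the separated molecules in the gas phase of 10.0 kcal/mol at B3LYP-D3(BJ)/def2-SVP, 11.7 kcal/mol at M06-2X/6-31G(d), 16.8 kcal/mol at M06-2X/def2-TZVP, 8.3 kcal/mol at PBE0-D3(BJ)/def2-SVP and 14.4 kcal/mol at ωB97M-V/def2-TZVP. Set each against the level of the geometry: going from B3LYP-D3(BJ)/def2-SVP to M06-2X/6-31G(d)//B3LYP-D3(BJ)/def2-SVP, in electronic energy in the gas phase, raises the barrier, counted from the separated molecules, by 1.7 kcal/mol. Likewise, going from B3LYP-D3(BJ)/def2-SVP to M06-2X/def2-TZVP//B3LYP-D3(BJ)/def2-SVP, in electronic energy in the gas phase, raises the barrier, counted from the separated molecules, by 6.8 kcal/mol. In the other direction, going from B3LYP-D3(BJ)/def2-SVP to PBE0-D3(BJ)/def2-SVP//B3LYP-D3(BJ)/def2-SVP, in electronic energy in the gas phase, lowers the barrier, counted from the separated molecules, by 1.7 kcal/mol.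

Last, swap the medium. At B3LYP-D3(BJ)/def2-SVP, in electronic energy, a conductor-like polarizable continuum model of acetonitrile in place of the gas phase raises the barrier, counted from the separated molecules, by 2.5 kcal/mol. At B3LYP-D3(BJ)/def2-SVP, in electronic energy, the SMD (solvation model based on density) continuum model of acetonitrile in place of the gas phase raises the barrier, counted from the separated molecules, by 2.7 kcal/mol. At B3LYP-D3(BJ)/def2-SVP, in electronic energy, a conductor-like polarizable continuum model of toluene in place of the gas phase raises the barrier, counted from the separated molecules, by 1.4 kcal/mol. At B3LYP-D3(BJ)/def2-SVP, in electronic energy, the SMD (solvation model based on density) continuum model of toluene in place of the gas phase raises the barrier, counted from the separated molecules, by 2.4 kcal/mol.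

And where does the step lead? The path has a reaction energy of -38.0 kcal/mol at ωB97M-V/def2-TZVP//B3LYP-D3(BJ)/def2-SVP in the gas phase, in electronic energy, between the minima at the two ends of the path. It also shows a reaction energy of -32.9 kcal/mol at B3LYP-D3(BJ)/def2-SVP in the gas phase, in electronic energy, between the minima at the two ends of the path. The two sides have a reaction energy of -47.2 kcal/mol at ωB97M-V/def2-TZVP//B3LYP-D3(BJ)/def2-SVP in the gas phase, in electronic energy, between the separate, relaxed molecules of the two sides. The blind forecast of -45.0 kcal/mol for the reaction energy in electronic energy between the separate, relaxed molecules of the two sides at ωB97M-V/def2-TZVP//B3LYP-D3(BJ)/def2-SVP in the gas phase proved 2.2 kcal/mol too high.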